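`O=[S:2]1(=O)[CH2:6][CH:3]=[CH:7][C:9](C2CCC2)=[CH:10][CH2:4]1`

What becomes of the bonds C6-S2 and C4-S2 in `O=[S:2]1(=O)[CH2:6][CH:3]=[CH:7][C:9](C2CCC2)=[CH:10][CH2:4]1>>O=[S:2]=O.C1CC(/[C:9](=[CH:7]/[CH:3]=[CH2:6])[CH:10]=[CH2:4])C1`, and what stands on each side of the step?

The step drawn here, read from left to right, is a cheletropic loss of sulfur dioxide from a 2,7-dihydrothiepine 1,1-dioxide to a hexa-1,3,5-triene whose middle double bond is cis along the chain.

The reactant is one seven-membered ring of six carbons and one sulfur, and it carries a cyclobutyl ring as its substituent. In the larger ring S2 bears two oxygens and is bonded to C6 and C4, both methylene carbons. From C6 the carbons run through C3, C7, C9 and C10 to C4, with C3-C7 and C9-C10 drawn as double bonds; C3, C7 and C10 bear one hydrogen each, and C9 bears the cyclobutyl ring. C6-S2 and C4-S2 both break, and no pair of atoms gains a bond that it lacked in the reactant. C6-C3, C7-C9 and C10-C4 each rise to a double bond, while C3-C7 and C9-C10 each drop to a single bond. The product side holds two separate molecules. One is sulfur dioxide, in which S2 has no bond to carbon. The other is an open chain of six carbons with methylene ends at C6 and C4 and the cyclobutyl ring on C9.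

One set of geometries, optimised at B3LYP-D3(BJ)/def2-SVP, serves both levels; electronic energies in the gas phase are used throughout; reaction energies are differences between the separate, relaxed molecules of the two sides. For this step the calculation gives a reaction energy of 4.3 kcal/mol at B3LYP/def2-SVP and of 13.1 kcal/mol at B3LYP-D3(BJ)/def2-SVP; that is a shift of +8.8 kcal/mol. For this class (137 counted steps), the same change of level shifts the reaction energy by +8.9 kcal/mol in the median, by +8.4 kcal/mol to +9.9 kcal/mol in eight of ten; this step, one of those counted, lies inside that span. On a further step of the class, add 8.9 kcal/mol to its reaction energy at B3LYP/def2-SVP to estimate the one at B3LYP-D3(BJ)/def2-SVP, allowing 1.0 kcal/mol, as far as that span reaches from the median; what the margin covers is the shift's spread among the counted steps, not the error of either level. For this step the rule yields 4.3 kcal/mol plus 8.9 kcal/mol, that is 13.2 kcal/mol; at B3LYP-D3(BJ)/def2-SVP the calculation gives 13.1 kcal/mol, a gap of 0.1 kcal/mol, inside the margin. On the same geometries the more reliable ωB97M-V/def2-TZVP gives this step a reaction energy of +21.6 kcal/mol.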